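`CC(C)/[CH:8]=[S+:5]/[O-:6].CCOC(=O)[C:7]#[CH:9]`

Five atoms make up the ring in which the bonds change: C8, S5, O6, C9 and C7, in that order, as the labels in the drawn reaction show: `CC(C)/[CH:8]=[S+:5]/[O-:6].CCOC(=O)[C:7]#[CH:9]>>CCOC(=O)[C:7]1=[CH:9][O:6][S:5][C@H:8]1C(C)C`. The step drawn here, read from left to right, is a 1,3-dipolar cycloaddition of a sulfine (a thiocarbonyl oxide) to an alkyne. On the left, C8 carries the isopropyl group and is doubly bonded to S5, which carries O6. In the alkyne, C7 carries the ester group and is triply bonded to C9, which bears the hydrogen. Two bonds form, C8-C7 and O6-C9. C8-S5 drops to a single bond and C7-C9 drops to a double bond.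

Before I plan anything around this step, I want to know what a quoted barrier for it stands for. How high is the climb from the two starting materials? Does that figure hold when we move from bare electronic energy to free energy? Does it hold when another method supplies the energy on the same geometries, or when a solvent surrounds the molecules?

For the figures here, barriers are counted from the separated molecules; unless something else is named they are given in electronic energy, in the gas phase, at ωB97M-V/def2-TZVP//B3LYP-D3(BJ)/def2-SVP. The calculation gives a barrier of 15.7 kcal/mol in electronic energy above the separated molecules at ωB97M-V/def2-TZVP//B3LYP-D3(BJ)/def2-SVP in the gas phase. Next comes the vibrational zero-point term, and with it the step carries a barrier of 17.0 kcal/mol in electronic energy with zero-point energy above the separated molecules at ωB97M-V/def2-TZVP//B3LYP-D3(BJ)/def2-SVP in the gas phase. The enthalpy of activation is the difference in heat content between the saddle point and the starting molecules at the chosen temperature. For this step the calculation reports a barrier of 16.5 kcal/mol in enthalpy above the separated molecules at ωB97M-V/def2-TZVP//B3LYP-D3(BJ)/def2-SVP in the gas phase. Free energy is the next kind, and here the same saddle point has a barrier of 30.0 kcal/mol in free energy (harmonic, 1 atm) above the separated molecules at ωB97M-V/def2-TZVP//B3LYP-D3(BJ)/def2-SVP in the gas phase. A different handling of the low modes brings a barrier of 30.9 kcal/mol in free energy (low modes after Grimme, 1 atm) above the separated molecules at ωB97M-V/def2-TZVP//B3LYP-D3(BJ)/def2-SVP in the gas phase. The standard state is the remaining choice of this sort. Switching it gives a barrier of 28.1 kcal/mol in free energy (harmonic, 1 M) above the separated molecules at ωB97M-V/def2-TZVP//B3LYP-D3(BJ)/def2-SVP in the gas phase, and with the low-mode handling as well, a barrier of 29.1 kcal/mol in free energy (low modes after Grimme, 1 M) above the separated molecules at ωB97M-V/def2-TZVP//B3LYP-D3(BJ)/def2-SVP in the gas phase.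

Now keep the structures and swap the method used for the energy. On the geometries optimised at B3LYP-D3(BJ)/def2-SVP, the saddle point's and those of the minima on both sides, the barrier in electronic energy above the separated molecules in the gas phase comes to 4.3 kcal/mol at B3LYP-D3(BJ)/def2-SVP, 4.9 kcal/mol at B3LYP-D3(BJ)/6-31G(d), 10.4 kcal/mol at M06-2X/6-311+G(d,p), 4.0 kcal/mol at PBE0-D3(BJ)/def2-SVP and 15.7 kcal/mol at ωB97M-V/def2-TZVP. One comparison concerns a change of basis set for the same functional: set against B3LYP-D3(BJ)/def2-SVP, B3LYP-D3(BJ)/6-31G(d)//B3LYP-D3(BJ)/def2-SVP moves the barrier, counted from the separated molecules, by 0.6 kcal/mol, which counts as about the same, both in electronic energy in the gas phase. Another swaps the functional on the same basis set: set against B3LYP-D3(BJ)/def2-SVP, PBE0-D3(BJ)/def2-SVP//B3LYP-D3(BJ)/def2-SVP moves the barrier, counted from the separated molecules, by 0.4 kcal/mol, which counts as about the same, both in electronic energy in the gas phase. The remaining comparison changes both: set against B3LYP-D3(BJ)/def2-SVP, M06-2X/6-311+G(d,p)//B3LYP-D3(BJ)/def2-SVP raises the barrier, counted from the separated molecules, by 6.1 kcal/mol, both in electronic energy in the gas phase.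

Last comes a surrounding solvent, two solvents in all, each treated with two continuum models. Start with one of them: going from the gas phase to a conductor-like polarizable continuum model of toluene at B3LYP-D3(BJ)/def2-SVP, in electronic energy, raises the barrier, counted from the separated molecules, by 1.7 kcal/mol. In its second model, going from the gas phase to the SMD (solvation model based on density) continuum model of toluene at B3LYP-D3(BJ)/def2-SVP, in electronic energy, raises the barrier, counted from the separated molecules, by 2.0 kcal/mol. For the other solvent, going from the gas phase to a conductor-like polarizable continuum model of acetonitrile at B3LYP-D3(BJ)/def2-SVP, in electronic energy, raises the barrier, counted from the separated molecules, by 3.2 kcal/mol. In its second model, going from the gas phase to the SMD (solvation model based on density) continuum model of acetonitrile at B3LYP-D3(BJ)/def2-SVP, in electronic energy, raises the barrier, counted from the separated molecules, by 2.8 kcal/mol.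

All of this concerns the climb. Past it lies the ring of `CCOC(=O)[C:7]1=[CH:9][O:6][S:5][C@H:8]1C(C)C`, with C8-C7 and O6-C9 in place and a double bond between C7 and C9. The path ends with a reaction energy of -56.3 kcal/mol in electronic energy between the minima at the two ends of the path at ωB97M-V/def2-TZVP//B3LYP-D3(BJ)/def2-SVP in the gas phase. The step also shows a reaction energy of -66.8 kcal/mol in electronic energy between the minima at the two ends of the path at B3LYP-D3(BJ)/def2-SVP in the gas phase.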